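Question: trace the reaction `COC(=O)C[N+:8](=[CH2:7])[O-:1].O=C(C(F)(F)F)[CH:9]=[CH2:3]>>COC(=O)C[N:8]1[CH2:7][C@H:9](C(=O)C(F)(F)F)[CH2:3][O:1]1` along its path from the reactant end to the product end, and state where the transition state lies and how high it stands.

The reacting atoms form a ring of five atoms, running N8, C7, C9, C3, O1 and back to N8. As drawn, from left to right, this step is a 1,3-dipolar cycloaddition of a nitrone to an alkene. The nitrone is `COC(=O)C[N+:8](=[CH2:7])[O-:1]`: N8 carries the formal positive charge, O1 the formal negative charge, and C7 is a methylene end joined to N8 by a double bond. N8 also bears a methylene group that leads on to the methyl ester. N8 is the middle atom of the dipole, with C7 and O1 at its two ends. The alkene is `O=C(C(F)(F)F)[CH:9]=[CH2:3]`: C9 and C3 share the double bond, C9 bears the trifluoroacetyl group, and C3 is the terminal methylene.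

Two bonds form, C7-C9 and O1-C3. C7-N8 drops to a single bond, and C9-C3 drops to a single bond. The drawn product is `COC(=O)C[N:8]1[CH2:7][C@H:9](C(=O)C(F)(F)F)[CH2:3][O:1]1`, in which N8, C7, C9, C3 and O1 make up a ring of five atoms and the formal charges on N8 and O1 are gone. The trifluoroacetyl group stays on C9, and the ester side chain stays on N8.

The transition state in the calculation is exo, with the trifluoroacetyl group as the reference group on the alkene, pointing away from the side of the dipole's middle atom. It is also s-cis: the oxygen of the carbonyl group on C9 stands on the same side of its bond to C9 as the double bond C9-C3. The path runs in one stage. The charges are IAO charges and the bond orders are of Wiberg's kind, in the IAO basis. Energies are given in electronic energy at B3LYP-D3(BJ)/def2-SVP in the gas phase, unless something else is named, and a barrier is counted from the complex of the two partners.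

Look at the atom pairs C7 and C9, and O1 and C3, which carry the two new bonds. 4% into the stretch of the path in which the bonds change, the electronic energy at B3LYP-D3(BJ)/def2-SVP in the gas phase stands at 1.4 kcal/mol above the complex of the two partners; C7-C9 is 2.84 Å long (bond order 0.06), O1-C3 is 2.34 Å long (0.15).

Where does the transition state lie? The transition state comes at 46% of the stretch of the path in which the bonds change. How high does it stand? The calculation gives a barrier in electronic energy above the complex of the two partners at B3LYP-D3(BJ)/def2-SVP in the gas phase that comes to 5.8 kcal/mol. Beside it stands a barrier in electronic energy above the complex of the two partners at ωB97M-V/def2-TZVP//B3LYP-D3(BJ)/def2-SVP in the gas phase that comes to 7.2 kcal/mol. How far have the bond changes come there? Judged by how far the bond changes have come at the transition state, 37% on average (under 40% early, over 60% late), the transition state is early; the per cent of the stretch says where it lies on the way, which is another measure.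

The same two pairs, C7 with C9 and O1 with C3, come next. 97% into the stretch of the path in which the bonds change, the electronic energy at B3LYP-D3(BJ)/def2-SVP in the gas phase stands at 17.0 kcal/mol below the complex of the two partners; C7-C9 is 1.73 Å long (bond order 0.84), O1-C3 is 1.47 Å long (0.91). The point at 97% of that stretch is not the path's end: its energy stands 6.5 kcal/mol above the minimum at the product end of the path. The whole path carries a reaction energy in electronic energy between the minima at the two ends of the path at B3LYP-D3(BJ)/def2-SVP in the gas phase that comes to -23.5 kcal/mol.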